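In this case the forecaster had the structures, the bonds that change, the level of theory, the medium and the question put to it; it had no number from the calculation. The step as drawn is `[H]/[N:8]=[C:9]([O:3]C)/[C:6](C)=[C:1](/C)O>>C[O:3][C:1](C)(O)[C:6](C)=[C:9]=[NH:8]`.

In the reactant O3 carries a methyl group and is bonded to C9, and C9 also bears N8 and C6. C6 carries a methyl group and is doubly bonded to C1, which bears a hydroxyl group and a second methyl group. In the product O3 is bonded to C1, which now carries the hydroxyl, the methyl and the methoxy group on single bonds, while C6, C9 and N8 form a cumulated chain. C1-O3 forms and C9-O3 breaks. C1-C6 drops to a single bond and C9-C6 rises to a double bond. The drawings say what is joined to what at each end of the step; they give no energy and no distance at the saddle point between those ends.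

The forecaster pictured an intramolecular shift of the methoxy group through a four-membered cyclic arrangement of O3, C9, C6 and C1. It reasoned that such a shift should be electronically disfavoured, since the migrating oxygen would have to bridge two carbons separated by a third. It also argued that no orbital-symmetry-allowed route would exist for a suprafacial shift with retention at oxygen. The forecaster judged the height of the barrier from these objections. The forecaster reasoned that the product would give up the conjugation of the imidate and gain a reactive cumulated unit. It expected a clearly uphill step, and that this should push the transition state toward the product side. It concluded that the transition state would be late. The forecaster expected the forming C1-O3 bond to be fairly short already, and it expected the breaking C9-O3 bond to be stretched beyond a normal single bond. It also expected the forming bond to be the slightly shorter of the two.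

The level is ωB97M-V/def2-TZVP//B3LYP-D3(BJ)/def2-SVP in the gas phase and the energies are given in electronic energy, unless something else is named; a barrier is counted from the minimum at the reactant end of the path. The step itself comes with a reaction energy of 11.4 kcal/mol in electronic energy between the minima at the two ends of the path at ωB97M-V/def2-TZVP//B3LYP-D3(BJ)/def2-SVP in the gas phase. The optimised saddle point has a single imaginary frequency of 471i cm-1. The climb to it amounts to a barrier of 57.8 kcal/mol in electronic energy above the minimum at the reactant end of the path at ωB97M-V/def2-TZVP//B3LYP-D3(BJ)/def2-SVP in the gas phase. The blind forecast of 52.0 kcal/mol for the barrier in electronic energy above the minimum at the reactant end of the path at ωB97M-V/def2-TZVP//B3LYP-D3(BJ)/def2-SVP in the gas phase was 5.8 kcal/mol too low.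

Turning to the geometry, the departing oxygen starts with C9-O3 at 1.36 Å at the reactant end of the path. In the transition state the calculation has C9-O3 at 1.64 Å at the transition state. The forecast of 1.97 Å for C9-O3 was 0.33 Å too long. On the receiving side stands C1-O3 at 1.91 Å. The forecast of 1.88 Å for C1-O3 was 0.03 Å too short, which counts as a hit. C9-O3 at the transition state, 1.64 Å, is shorter than C1-O3, 1.91 Å. The forecast that the forming bond would be the slightly shorter of the two does not hold. The same receiving bond ends at C1-O3 at 1.41 Å at the product end of the path. The motion across the saddle point involves both bonds: C1-O3 makes up 59% of the stretching of the two forming and breaking bonds in the imaginary mode, and C9-O3 makes up 41% of the stretching of the two forming and breaking bonds in the imaginary mode.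

For the electronic side of the shift, the charges are IAO charges and the bond orders are of Wiberg's kind, in the IAO basis, at B3LYP-D3(BJ)/def2-SVP. The computed structure has a C1-O3 bond order of 0.42 at the transition state and a C9-O3 bond order of 0.61. The chain from C1 to N8 shows a C1-C6 bond order of 1.11, a C9-C6 bond order of 1.39 and a C9-N8 bond order of 1.81. The charge on the receiving carbon goes from 0.22 e on C1 at the reactant end of the path to 0.42 e on C1 at the transition state. The migrating oxygen goes from -0.32 e on O3 at the reactant end of the path to -0.37 e on O3 at the transition state. Over the whole path, along the path the bonds change in one stage. C1-O3 has covered 43% of the way to its product bond order at the transition state, and C9-O3 has covered 42% of the way to its product bond order. On average the two forming and breaking bonds stand at 43% of their change in bond order. On the look of the transition state, the blind forecast that the transition state would be late does not hold: the transition state is central.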